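`[H]/N=[CH:1]\[CH2:5][CH2:3][N:2](C)O`

Start with the ring of four atoms in which the bonds change at the saddle point: C1, C5, C3 and N2. Here is the step as drawn: `[H]/N=[CH:1]\[CH2:5][CH2:3][N:2](C)O>>[CH2:5]=[CH2:3].[H]/N=[CH:1]\[N:2](C)O`.

What can you read off the structures? On the left you have one open chain. C1 carries a doubly bonded nitrogen with its hydrogen, C1 is joined to C5, C5 to C3, and C3 to N2, which bears a methyl group and a hydroxy group. On the right you have two molecules: ethene, made of C5 and C3, and a second molecule in which C1 and N2 are directly bonded.

Which bonds change? N2-C1 forms as a new bond. C5-C1 breaks, and C3-N2 breaks as well. C3-C5 rises to a double bond.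

Where do the structures come from? The saddle point and the minima on both sides were optimised at B3LYP-D3(BJ)/def2-SVP in the gas phase. That is the geometry's own level, and every other level here is a single point on that one set of geometries.

That leaves you three questions. How high is the barrier at the geometry's own level? What do the other levels give for this saddle point? And how large is each shift, and in which direction?

Barriers are counted from the minimum at the reactant end of the path; unless something else is named they are given in electronic energy, in the gas phase, at B3LYP-D3(BJ)/def2-SVP. For the step in front of you, the calculation finds a barrier in electronic energy above the minimum at the reactant end of the path at B3LYP-D3(BJ)/def2-SVP in the gas phase that comes to 69.5 kcal/mol.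

Now strip the dispersion term from the name of the level. That single point yields a barrier in electronic energy above the minimum at the reactant end of the path at B3LYP/def2-SVP//B3LYP-D3(BJ)/def2-SVP in the gas phase that comes to 71.5 kcal/mol. Next, take another functional and another basis set. The same structures then carry a barrier in electronic energy above the minimum at the reactant end of the path at M06-2X/def2-TZVP//B3LYP-D3(BJ)/def2-SVP in the gas phase that comes to 71.6 kcal/mol. Keep that basis set and change the functional once again, and you have a barrier in electronic energy above the minimum at the reactant end of the path at ωB97M-V/def2-TZVP//B3LYP-D3(BJ)/def2-SVP in the gas phase that comes to 72.8 kcal/mol.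

What about the two ends of the path? Take the same sequence of names again. It opens with a reaction energy in electronic energy between the minima at the two ends of the path at B3LYP-D3(BJ)/def2-SVP in the gas phase that comes to 15.1 kcal/mol. Next stands a reaction energy in electronic energy between the minima at the two ends of the path at B3LYP/def2-SVP//B3LYP-D3(BJ)/def2-SVP in the gas phase that comes to 14.0 kcal/mol. Then comes a reaction energy in electronic energy between the minima at the two ends of the path at M06-2X/def2-TZVP//B3LYP-D3(BJ)/def2-SVP in the gas phase that comes to 16.7 kcal/mol. The sequence closes with a reaction energy in electronic energy between the minima at the two ends of the path at ωB97M-V/def2-TZVP//B3LYP-D3(BJ)/def2-SVP in the gas phase that comes to 17.2 kcal/mol.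

Now back to the barrier, and to the shifts. What does the dispersion term do here?

At B3LYP-D3(BJ)/def2-SVP, in electronic energy, the D3(BJ) dispersion term lowers the barrier, counted from the minimum at the reactant end of the path, by 2.1 kcal/mol.

And the next name in your sequence?

In electronic energy in the gas phase, the change from B3LYP-D3(BJ)/def2-SVP to M06-2X/def2-TZVP//B3LYP-D3(BJ)/def2-SVP raises the barrier, counted from the minimum at the reactant end of the path, by 2.1 kcal/mol.

What remains is the last name.

In electronic energy in the gas phase, the change from B3LYP-D3(BJ)/def2-SVP to ωB97M-V/def2-TZVP//B3LYP-D3(BJ)/def2-SVP raises the barrier, counted from the minimum at the reactant end of the path, by 3.3 kcal/mol.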